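Study notes, one step: the azide and the alkyne. As drawn: `c1cc(NC(c2ccc(cc2)Cl)=O)cc(CCOc2c3c([C@@H](NC[C:6]#[CH:2])CC3)ccc2)c1Cl.C1CC([N:3]=[N+:5]=[N-:7])CCC1>>c1c(ccc(C(Nc2ccc(Cl)c(CCOc3cccc4[C@H](CCc43)NC[c:6]3[cH:2][n:3]([n:5][n:7]3)C3CCCCC3)c2)=O)c1)Cl`

Start with the reacting atoms and their neighbours. On the substrate, C2 is the terminal alkyne carbon and carries the only hydrogen on the alkyne. C6 is the internal alkyne carbon and carries a methylene group, and that methylene is joined to the nitrogen of the secondary amine. On the cyclohexyl azide, N3 carries the cyclohexyl ring, N5 is the central nitrogen, and N7 is the terminal nitrogen. The amide group, the ether oxygen and the two chlorines sit on no reacting atom and next to none.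

In kind, the step is a cycloaddition of an azide to a terminal alkyne that gives the 1,4-triazole.

In the product, C2-N3 and C6-N7 are new bonds, and C2, C6, N7, N5 and N3 make up the ring. C2 keeps its hydrogen, C6 keeps its methylene group and N3 keeps the cyclohexyl ring. In the reactants, C2-C6 is drawn as a triple bond, and N3-N5 and N5-N7 are drawn as double bonds.

That leaves several open questions. One definition for later reading: bond orders (Wiberg) and charges were taken from GFN2-xTB.

Now the energy: what is the barrier, and where does the step finish?

A neural network potential named OrbMol v2 provided the geometries and energies. The potential imitates ωB97M-V/def2-TZVPD. Geometries and energies both carry a correction from a small network trained on similar steps at the potential's target DFT level.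

Which of the new bonds is the shorter at the saddle point, or are they equal? C2-N3 at the saddle point, 2.10 Å, is shorter than C6-N7, 2.20 Å. How much bonding do the two contacts carry there? The computation returns C2-N3 with a bond order of 0.27 in the transition structure and C6-N7 with a bond order of 0.25.

And the multiple bonds of the reactants, what do they look like in the same structure? Here I note C2-C6 with a bond order of 2.59 at the transition state, N3-N5 with a bond order of 1.46 and N5-N7 with a bond order of 2.09.

For the energies below, counting starts at the complex of both partners, in gas-phase electronic energy.

This step has an activation barrier of 29.6 kcal/mol. One conformer and arrangement of the partners was followed, and a lower one may exist.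

For the product side, the computation shows a -67.0 kcal/mol reaction energy between the minima at either end.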